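Student: How far along its path does the saddle point of this step between an aryl azide and a brominated alkyne lie, and does it stand where the others of its class stand?

Tutor: Begin at the reactant end of the path, before any bond has started to change. Two separate molecules stand there. One is the aryl azide `Clc1cccc([N:5]=[N+:7]=[N-:2])c1`, the other is the alkyne `C[C:6]#[C:3]Br`. The whole step, with its labels, is `Clc1cccc([N:5]=[N+:7]=[N-:2])c1.C[C:6]#[C:3]Br>>C[c:6]1[n:5](-c2cccc(Cl)c2)[n:7][n:2][c:3]1Br`. The step drawn here, read from left to right, is a 1,3-dipolar cycloaddition of an azide to an alkyne.

Take the azide and read along its chain of three nitrogens. N5 is the nitrogen bonded to the benzene ring. N7 is the central nitrogen and carries the formal positive charge. N2 is the terminal nitrogen and carries the formal negative charge. The benzene ring bears a chlorine atom, meta to the carbon that holds N5: two ring bonds separate the carbon bearing chlorine from that carbon.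

Now the alkyne. C6 and C3 are joined by the triple bond. C6 bears a methyl group and C3 bears a bromine atom, and neither carbon has a hydrogen on it.

Two bonds form in this step: N5-C6 and N2-C3. The first joins the aryl-bearing nitrogen to the methyl-bearing carbon, and the second joins the terminal nitrogen to the bromine-bearing carbon. No bond breaks. The atoms joined at the start stay joined, while the order of C6-C3 and of N7-N2 goes down.

The product is `C[c:6]1[c:3](Br)[n:2][n:7][n:5]1-c1cccc(Cl)c1`, and it holds a triazole ring of five atoms, three of them nitrogen and two of them carbon. Going round that ring, one meets N5, N7, N2, C3 and C6, and then N5 again. The chlorinated aryl group stays on N5, the methyl group stays on C6, and the bromine stays on C3. The methyl-bearing carbon therefore stands next to the aryl-bearing nitrogen, and the bromine-bearing carbon stands next to N2.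

Those are the two ends of the path. What remains to be placed is the saddle point between them, with N5-C6 and N2-C3 as the two bonds to measure.

How far a bond has come means the share that it has made of its change in Wiberg bond order between the path's two ends; energies are electronic, at B3LYP-D3(BJ)/def2-SVP, in the gas phase, counted from the complex of the two partners. 22.8 kcal/mol is the barrier, -65.2 kcal/mol the reaction energy. The saddle point in numbers: N5-C6 2.29 Å (bond order 0.23) and N2-C3 2.14 Å (bond order 0.31). The 145 steps of its class, computed alike, have a median of 22% for how far the two forming bonds have come at the saddle point, and eight of ten lie between 21% and 24%; here it is 21% on the mean: this step lies at the lower edge of that span, within a point of its end. Halved at the median of their reaction energies, -66.6 kcal/mol, these steps show a median of 21% at the saddle points of the more downhill half and of 22% in the other half: within a point of each other: in this class the two halves do not part; this step is of the less downhill half. Beside two other classes computed alike, from the most downhill on, each with its median reaction energy and the median of how far the bonds have come at its saddle points: this step's own class, 145 steps: -66.6 kcal/mol, 22%; 45 steps of the kind a 1,3-dipolar cycloaddition of an azimine to an alkene: -26.9 kcal/mol, 39%; 73 steps of the kind a 1,5-shift of an acyl group between the two oxygens of an enol ester of a 1,3-dicarbonyl compound: +0.3 kcal/mol, 50%. Eight of ten or more of the steps of this step's class keep within 2 points of its median; allow for as much on a next step of the class.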